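The phenyl member is `C[C:5]1=[C:6](c2ccccc2)[C@@H:4]2CC[C@H:3]1[C:1]2=[O:7]>>C[C:5]1=[CH:3]CC[CH:4]=[C:6]1c1ccccc1.[C-:1]#[O+:7]`, and the phenoxy member is `C[C:5]1=[C:6](Oc2ccccc2)[C@H:4]2CC[C@@H:3]1[C:1]2=[O:7]>>C[C:5]1=[CH:3]CC[CH:4]=[C:6]1Oc1ccccc1.[C-:1]#[O+:7]`.

The two reactions drawn here belong to one class: read from left to right, each is a cheletropic loss of carbon monoxide from a cyclic ketone to a diene.

The one change between the two structures is the group on C6: a phenyl ring bonded straight through carbon in the phenyl member, and a phenoxy group bonded through its oxygen in the phenoxy member. Each starting material is a bridged bicyclic ketone. A six-membered carbon ring carries a one-carbon bridge across it, and that bridge is the carbonyl group. C1 is the carbonyl carbon, double-bonded to O7 and joined to the bridgeheads C3 and C4. C5 and C6 are the two alkene carbons: C5 carries a methyl group and is bonded to C3, and C6 is bonded to C4. The other side of the ring is a plain link of two methylene groups. Two bonds break, C4-C1 and C3-C1, and none forms as drawn. The bridge leaves with its oxygen, and C1-O7 becomes the triple bond of carbon monoxide. In the ring, C6-C5 drops to a single bond, while C4-C6 and C5-C3 each rise to a double bond. The varied group stands on C6, an atom that holds neither breaking bond. C6 sits next to C4, which loses its bond to C1. The products are carbon monoxide and a cyclohexadiene with its double bonds between C3 and C5 and between C4 and C6, the methyl group on C5 and the varied group still on C6.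

No lower barrier is named where the two lie within 1.0 kcal/mol; the kind of energy and the medium stay the same throughout: electronic energy, in the gas phase; no structure is optimised anew for either level: the geometries are those of B3LYP-D3(BJ)/def2-SVP; the two barriers have the same kind of zero: the reactant at its lowest located minimum.

At B3LYP-D3(BJ)/def2-SVP the calculation gives 36.6 kcal/mol for the phenyl member and 33.8 kcal/mol for the phenoxy member, a gap of 2.8 kcal/mol with the phenoxy member as the lower.

At B3LYP-D3(BJ)/def2-TZVP one finds a barrier of 33.7 kcal/mol for the phenyl member and of 30.9 kcal/mol for the phenoxy member: the phenoxy member has the lower barrier, by 2.8 kcal/mol.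

The phenyl member's barrier moves by -2.9 kcal/mol from B3LYP-D3(BJ)/def2-SVP to B3LYP-D3(BJ)/def2-TZVP, the phenoxy member's by -2.9 kcal/mol; the gap, the phenoxy member's barrier less the phenyl member's, stays at -2.8 kcal/mol: unchanged to the tenth.

Across 320 counted pairs of 264 reactions in this class, by size, the median move is 3.4 kcal/mol for a barrier and 0.2 kcal/mol for a gap, and eight gaps of ten move by 0.5 kcal/mol or less; taken over the 131 pairs whose gap is called at B3LYP-D3(BJ)/def2-SVP: the same order at B3LYP-D3(BJ)/def2-TZVP in 107, the other order in none, too close to call in 24; this pair is one of those counted.

Where a further pair of the class comes in, the gap at B3LYP-D3(BJ)/def2-SVP stands for the gap at B3LYP-D3(BJ)/def2-TZVP, give or take 0.5 kcal/mol in eight cases of ten; a single barrier is another matter: its median move, 3.4 kcal/mol, is at least twice the gap's, 0.2 kcal/mol; what is counted is what the change of level does to a pair's gap, not the error of either level.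

The gap of this pair moves by 0.0 kcal/mol, which lies within the 0.5 kcal/mol that covers eight cases of ten; the pair's order holds: the phenoxy member has the lower barrier at B3LYP-D3(BJ)/def2-SVP and at B3LYP-D3(BJ)/def2-TZVP.

How often such an estimate holds was counted on some computed cases of the class; for further cases it may hold less often.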